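Which bonds have to be made and broken in `COC(=O)[C:6](/[CH:4]=[N:1]/C1CCCC1)=[N+:5]=[N-:9]>>COC(=O)[c:6]1[cH:4][n:1](C2CCCC2)[n:9][n:5]1`?

As drawn, from left to right, this step is a ring closure of an alpha-diazoimine to a 1,2,3-triazole.

One new bond has to be made, N1-N9, and no bond has to be broken. The reactant `COC(=O)[C:6](/[CH:4]=[N:1]/C1CCCC1)=[N+:5]=[N-:9]` is an open chain at its reacting atoms. C6 carries the methyl ester group, the diazo unit through N5, and C4. C4 carries one hydrogen and is double-bonded to N1, and N1 bears the cyclopentyl group. In the diazo unit, N5 has a formal positive charge and the terminal N9 a formal negative charge. N1 and N9 are not bonded to each other in the reactant, but the chain N1, C4, C6, N5, N9 links them, so the new bond closes a five-membered ring. The product `COC(=O)[c:6]1[cH:4][n:1](C2CCCC2)[n:9][n:5]1` is a triazole with no formal charges on any atom. Its three ring nitrogens stand side by side, with N9 in the middle. Written with localised bonds, N1-C4 and N5-C6 drop to single bonds and C4-C6 rises to a double bond. N1 now has three single bonds, to N9, to C4 and to the cyclopentyl group.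

All energies are electronic energies in the gas phase; reaction energies are differences between the reactant and the product, each at its lowest located minimum; one set of geometries, optimised at B3LYP-D3(BJ)/def2-SVP, serves both levels. From B3LYP-D3(BJ)/def2-SVP to ωB97M-V/def2-TZVP this step's reaction energy goes from -18.1 kcal/mol to -22.0 kcal/mol: the reaction energy shifts by -3.9 kcal/mol. Within the class, over 92 counted steps, the median shift is -4.5 kcal/mol and eight of ten fall between -5.7 kcal/mol and -3.9 kcal/mol; this step, one of those counted, lies at the upper end of that span. As to a further step of the class, the reaction energy at ωB97M-V/def2-TZVP is estimated as the one at B3LYP-D3(BJ)/def2-SVP less 4.5 kcal/mol; the margin is 1.2 kcal/mol (how far the span above reaches from its median); the margin is on the shift between the two levels alone, not on how accurate either level is. This step by the rule: -18.1 kcal/mol less 4.5 kcal/mol comes to -22.6 kcal/mol, against -22.0 kcal/mol at ωB97M-V/def2-TZVP; the difference, 0.6 kcal/mol, is inside the margin.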